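A: What changes in this reaction, `Nc1nc(/[NH+:4]=[C:2](/c2ccc(F)cc2)C)cnc1-c1c(c(cc(Cl)c1)Cl)Cl.[cH:3]1[c:8]([nH:6]cc1)C.c1cc(OP([O-])(Oc2ccccc2)=O)ccc1>>c1(N)c(-c2c(c(cc(c2)Cl)Cl)Cl)ncc(n1)[NH:4][C@@:2]([C@H:3]1C=C[NH+:6]=[C:8]1C)(c1ccc(F)cc1)C.P([O-])(Oc1ccccc1)(=O)Oc1ccccc1`?

B: Begin with the groups on the reacting atoms. In the substrate, C2 carries a methyl group and a fluorophenyl group and is double-bonded to N4. N4 bears a hydrogen, the formal positive charge and the aminopyrazine ring with its trichlorophenyl group. In the pyrrole, C3 carries a hydrogen and is bonded to C8, which carries the methyl group and is bonded to the ring nitrogen N6. The diphenyl phosphate stands unchanged on both sides of the arrow. The change drawn is an addition of an indole or pyrrole to an iminium ion, with a phosphate beside both.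

Which bonds change? As drawn, one bond forms, C2-C3, and none breaks. C2-N4 falls to a single bond, C3-C8 becomes a single bond, and C8-N6 turns into a double bond. In the product, C3 carries its hydrogen and the new carbon substituent, and the formal positive charge stands on N6.

How long is the new bond at the transition state? The computation yields C2-C3 of length 2.06 Å at the saddle, beside C2-C3 measuring 1.60 Å at the product end. GFN2-xTB yielded the Wiberg bond orders. How far has each bond changed at the saddle point? The new bond shows a bond order of 0.39 for C2-C3 in the transition structure. On the substrate side stands a bond order of 1.27 for C2-N4. The pyrrole ring contributes a bond order of 1.22 for C3-C8 and a bond order of 1.43 for C8-N6.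

How high does the barrier lie, and where does the step come out? Gas-phase electronic energy is meant, measured from the minimum at the start of the path, unless noted; at the start of the path the molecules form one complex. The energies and coordinates are those of OrbMol v2 (a neural network potential). The computation returns a barrier of 14.1 kcal/mol. For the step as a whole, the balance is a reaction energy that comes to 7.4 kcal/mol between the two end minima, the products lying together as an ion pair. The path was traced from a single starting conformer. The potential imitates ωB97M-V in def2-TZVPD. To match DFT on steps of this kind, the energy of the saddle point was raised by four tenths of a kcal/mol.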